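The question asks what happens between the two partners of `CN(C)C(=O)[CH:2]=[N+:7]=[N-:6].NC(=O)[CH:4]=[CH2:3]>>CN(C)C(=O)[C@@H:2]1[N:7]=[N:6][C@H:4](C(N)=O)[CH2:3]1`, and how high the barrier of that step stands in each setting of the calculation.

Start with the structure `CN(C)C(=O)[CH:2]=[N+:7]=[N-:6]`. C2 carries one hydrogen and the dimethylamide group, attached through its carbonyl carbon, and C2 is doubly bonded to N7. N7 bears the formal positive charge and is doubly bonded to the terminal N6, which bears the formal negative charge. C2, N7 and N6 thus make a chain of three atoms with an amide carbonyl on its carbon end.

In the second partner, `NC(=O)[CH:4]=[CH2:3]`, the double bond joins C3 and C4. C3 is the methylene end, with two hydrogens and no substituent. C4 carries one hydrogen and the primary amide group. Each partner therefore has an amide carbonyl directly on a reacting carbon.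

Now the product as drawn, `CN(C)C(=O)[C@@H:2]1[N:7]=[N:6][C@H:4](C(N)=O)[CH2:3]1`. Its ring has five members, and going around it one meets C2, N7, N6, C4 and C3. The dimethylamide group stands on C2 and the primary amide group stands on C4, and C3 is a ring methylene between these two carbons. N7 and N6 are joined by a double bond, and the formal charges of the diazo unit are gone. C2 and C4 are stereocentres, each with one hydrogen. The carbon end of the diazo unit has thus bonded to the methylene end of the alkene, and the terminal nitrogen has bonded to the carbon bearing the primary amide.

In the calculation these changes pass through one saddle point, where the reacting atoms form a ring of five atoms.

No structure was relaxed in a solvent: each number there rests on single points at the gas-phase geometries and is set against the gas phase; energies are electronic, at B3LYP-D3(BJ)/def2-SVP, the barrier counted from the complex of the two partners; 0.5 kcal/mol or less counts as about the same. For this step the calculation gives a barrier of 16.2 kcal/mol in the gas phase. With the conductor-like model, acetonitrile lowers the barrier by 0.2 kcal/mol; toluene lowers it by 0.2 kcal/mol: both count as about the same as in the gas phase. With SMD, acetonitrile lowers the barrier by 0.1 kcal/mol; toluene raises it by 0.2 kcal/mol: both count as about the same as in the gas phase. Which of the two continuum models is used, the conductor-like one or SMD, moves the barrier by no more than 0.5 kcal/mol for either solvent. By charge is meant the IAO charge.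

The labelled atoms are C2, N7 and N6 of the diazo unit and C3 and C4 of the alkene: C2-C3 forms, N6-C4 forms, C2-N7 drops to a single bond, C3-C4 drops to a single bond, and N7-N6 is drawn double on both sides. At the transition state the labelled atoms bear 0.22 e less charge, signs aside, than at the reactant end of the path. Of every 100 steps computed alike whose labelled atoms bear over 0.10 e less charge, signs aside, at the transition state, acetonitrile in the conductor-like model lowers the barrier in 31, leaves it about the same in 36 and raises it in 33: this step is one of the 36 with about the same barrier; in SMD acetonitrile leaves this step's barrier about the same.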